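What could the forecaster see, and what not? It saw the two structures, the four bonds that change, the level and the medium; it saw no number of the calculation. Drawn with labels on the reacting atoms, the reaction is `C[C:6](N)([CH2:4][OH:7])[CH:5](N)O>>C[C:6](N)([OH:7])[CH2:4][CH:5](N)O`.

What must change? In the reactant, C6 carries a methyl group, an amino group, C4 and C5. C4 is a methylene carbon bearing the hydroxyl oxygen O7, and C5 carries an amino group and a hydroxyl group. In the product, O7 sits on C6 and C5 sits on C4. C5-C4 and C6-O7 form, while C6-C5 and C4-O7 break. Both structures are neutral.

How costly should such a swap be? The forecaster reasoned that both migrating groups would have to pass through partly bonded bridges at once. The forecaster pictured a ring of four reacting atoms. It argued that no charge would be present to drive the shift. The forecaster concluded that the exchange would be costly.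

What might ease it? The amino and hydroxyl groups on C5 should stabilise cationic character at that migrating carbon. The amino and methyl groups on C6 should stabilise any positive character left there. The oxygen should bridge with a lone pair, and that should lower the cost of its migration. The forecaster concluded that these effects would moderate the cost somewhat.

Where should the transition state sit? The forecaster reasoned that reactant and product would be close in stability. It expected the transition state near the midpoint of the path. It guessed a length for the breaking C4-O7 and a length for the forming C5-C4, with both bonds partly made.

How high is the barrier? What follows is electronic energy at ωB97M-V/def2-TZVP on geometries from B3LYP-D3(BJ)/def2-SVP in the gas phase wherever nothing else is named, with each barrier counted from the minimum at the reactant end of the path. In the calculation the shift costs a 95.9 kcal/mol barrier in electronic energy above the minimum at the reactant end of the path at ωB97M-V/def2-TZVP//B3LYP-D3(BJ)/def2-SVP in the gas phase. The blind forecast of 60.0 kcal/mol for the barrier in electronic energy above the minimum at the reactant end of the path at ωB97M-V/def2-TZVP//B3LYP-D3(BJ)/def2-SVP in the gas phase came out 35.9 kcal/mol too low. The net change over the step comes to a reaction energy of -3.0 kcal/mol in electronic energy between the minima at the two ends of the path at ωB97M-V/def2-TZVP//B3LYP-D3(BJ)/def2-SVP in the gas phase.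

What of the new bond between the two carbons? The optimised structure at the saddle point has a C5-C4 distance of 2.06 Å at the transition state. The forecast of 2.15 Å for C5-C4 came out 0.09 Å too long, which counts as a hit. The finished bond comes to a C5-C4 distance of 1.53 Å at the product end of the path.

And the bond that the oxygen leaves? The path opens with a C4-O7 distance of 1.42 Å at the reactant end of the path, and next comes a C4-O7 distance of 1.96 Å at the transition state. The forecast of 1.95 Å for C4-O7 came out 0.01 Å too short, which counts as a hit.

What of the remaining pair? The other breaking bond opens with a C6-C5 distance of 1.56 Å at the reactant end of the path, and next comes a C6-C5 distance of 2.36 Å at the transition state. The oxygen's new bond shows a C6-O7 distance of 2.36 Å, and the product carries a C6-O7 distance of 1.44 Å at the product end of the path.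

How far has each bond come at the saddle point, and what does the transition state look like? By bond order is meant the Wiberg bond order in the IAO basis, by charge the IAO charge, at B3LYP-D3(BJ)/def2-SVP. For the two new bonds, C5-C4 stands at 43% of its change in bond order at the transition state, and C6-O7 stands at 9% of its change in bond order. For the two breaking bonds, C6-C5 stands at 82% of its change in bond order, and C4-O7 stands at 65% of its change in bond order. Along the path the bonds change in one stage. The four forming and breaking bonds have made 50% of their change in bond order on average at the transition state. The blind forecast that the transition state would be central holds: the transition state is central.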